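Read as drawn, `O=C1[O:3][C@H:9]2C[C@@H:1]12>>O=C1[O+:3]=[C-:9]C[CH2:1]1` starts from a molecule whose reacting atoms C1 and C9 are bonded to each other, with O3 on C9 and the carbonyl carbon of a cyclic ester on C1. The bonds that change in this step: a carbon-hydrogen bond forms, a carbon-carbon bond breaks, a carbon-hydrogen bond breaks and a carbon-oxygen single bond becomes a double bond; the members of its class, steps that start from one molecule, drawn from two public data sets and recomputed here, share this pattern. The sorting looks at the changing bonds and at which of them share an atom, at nothing beyond in the molecule; the members hold up to 10 non-hydrogen atoms. The reactant is a bicycle of five ring atoms. A four-membered ring, the cyclic ester, runs through the carbonyl carbon, O3, C9 and C1. A three-membered ring runs through C1, C9 and an unlabelled methylene carbon, and the two rings share the C9-C1 bond. C9 also carries the hydrogen H9, and C1 carries one unnamed hydrogen. In the step, C9-C1 breaks, C9-H9 breaks and C1-H9 forms, while O3-C9 rises to a double bond. At the saddle point three of the four named atoms form a ring and the other lies outside it. The product `O=C1[CH2:1]C[C-:9]=[O+:3]1` has a single five-membered ring, made up of the carbonyl carbon, O3, C9, the methylene carbon and C1. New in it are the double bond between O3 and C9, a formal positive charge on O3, a formal negative charge on C9, which bears no hydrogen, and a second hydrogen on C1. The two barriers told here count from the minimum at the reactant end of the path; in this class one molecule passes through the saddle point; all at B3LYP-D3(BJ)/def2-SVP in the gas phase, the geometries and harmonic frequencies too. To the electronic barrier is added the change in zero-point energy, the energy that a molecule's vibrations keep even at absolute zero. -3.1 kcal/mol: that is the correction of this step, whose barrier is 57.6 kcal/mol in electronic energy and 54.5 kcal/mol with zero-point energy. 199 steps of the class are counted: their median correction is -4.3 kcal/mol, and four of five run from -5.3 kcal/mol to -3.2 kcal/mol; this step's correction lies over that range. Taking 4.3 kcal/mol off the electronic barrier of each of these steps gave the one with zero-point energy to within 1.1 kcal/mol in at least four cases in five: the margin to keep. Here: 57.6 kcal/mol less 4.3 kcal/mol leaves 53.3 kcal/mol, against 54.5 kcal/mol computed: 1.2 kcal/mol apart, outside the margin.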